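Look at the groups around the reacting atoms in `Cl[C:5][CH2:7]Cc1ccccc1>>Cl/[CH:5]=[CH:7]\Cc1ccccc1`: on the left, a chlorine sits on C5, and a benzyl group sits on C7 next door. The step drawn here, read from left to right, is a 1,2-shift of hydrogen in a singlet carbene. What is the reactant, then? Start at the chlorine. It is bonded to C5, and C5 has one other bond as drawn, a single bond to C7. That is all C5 bears, so C5 is the carbene carbon, with two substituents and no hydrogen. What does C7 carry? Two hydrogens, one of them named H7, along with the methylene carbon of the benzyl group and C5 itself. Beyond that methylene stands a phenyl ring, a six-membered ring with none of its atoms labelled, and none of its bonds is among those that change. Which bonds do change? Three of them, all among C5, C7 and H7. H7-C7 breaks. H7-C5 forms, a new bond from the carbene carbon to that hydrogen. C7-C5 rises to a double bond. The hydrogen H7 is the one atom that changes its partner; the chlorine stays on C5 and the benzyl group stays on C7. And the product? What is new in it is the double bond between C5 and C7: C5 now bears the chlorine and the former H7, and C7 bears its remaining hydrogen and the benzyl group. Both barriers are electronic energies in the gas phase, counted from the reactant at its lowest located minimum, on geometries from B3LYP-D3(BJ)/def2-SVP. At B3LYP-D3(BJ)/def2-SVP this step's barrier is 8.6 kcal/mol, at B3LYP-D3(BJ)/def2-TZVP 9.6 kcal/mol: a move by +1.0 kcal/mol. Over 117 steps of the class, computed alike, that change has a median of +1.0 kcal/mol; its middle eight tenths run from +0.3 kcal/mol to +1.8 kcal/mol: this step lies inside that span. A next step of this class computed alike: its barrier at B3LYP-D3(BJ)/def2-SVP plus the class's median, give or take 0.8 kcal/mol, is what to expect at B3LYP-D3(BJ)/def2-TZVP: it held in eight of ten or more of these steps. For this step too the sum came within the allowance: 9.6 kcal/mol, 0.0 kcal/mol from its barrier at B3LYP-D3(BJ)/def2-TZVP; without the median added the miss is 1.0 kcal/mol; this step is itself among the 117 steps counted.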